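`COC(=O)[C:6]1=[CH:3][CH:4]=[CH:1][CH2:7][S:2]1>>COC(=O)[C:6](/[CH:3]=[CH:4]\[CH:1]=[CH2:7])=[S:2]`

`N#Cc1ccc([C:6]2=[CH:3][CH:4]=[CH:1][CH2:7][S:2]2)cc1>>N#Cc1ccc([C:6](/[CH:3]=[CH:4]\[CH:1]=[CH2:7])=[S:2])cc1`

The two reactions drawn here belong to one class: read from left to right, each is a six-electron ring opening of a 2H-thiopyran, in which the bond from sulfur to the saturated ring carbon breaks, to an open-chain thiocarbonyl compound with a cis middle double bond.

Both reactions start from the same ring and change the same bonds. Each reactant is a six-membered ring made of S2 and the five carbons C6, C3, C4, C1 and C7, drawn with double bonds at C3-C6 and C1-C4, and with C7 as a methylene carbon joined to S2. In both reactions S2-C7 breaks, and the drawing shows no new connection between atoms. S2-C6, C7-C1 and C4-C3 each rise to a double bond, while C1-C4 and C3-C6 each drop to a single bond. The one group that is changed sits on C6. The methoxycarbonyl member carries an ester group there, bonded through its carbonyl carbon; the 4-cyanophenyl member carries a benzene ring, with a cyano group on the ring carbon opposite the attachment to C6. C6 is itself a reacting atom, and it stands next to S2, one bond from the breaking S2-C7. Each product is an open chain running from C7, a terminal methylene carbon, through C1, C4 and C3 to C6, the thiocarbonyl carbon, which keeps the changed group.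

No structure is optimised anew for the other kind of energy: geometries and harmonic frequencies are those of B3LYP-D3(BJ)/def2-SVP; the numbers compared are barriers at B3LYP-D3(BJ)/def2-SVP in the gas phase; for either member a barrier is the height above the reactant at its lowest located minimum; at 1.0 kcal/mol or less a gap counts as too close to call; a free energy here means 298.15 K and an ideal gas at 1 atm for every molecule.

For the methoxycarbonyl member the barrier in electronic energy is 28.5 kcal/mol, for the 4-cyanophenyl member it is 27.0 kcal/mol; the gap is 1.5 kcal/mol, and the lower barrier is the 4-cyanophenyl member's.

The barriers in free energy are 26.8 kcal/mol for the methoxycarbonyl member and 25.4 kcal/mol for the 4-cyanophenyl member, a gap of 1.4 kcal/mol with the 4-cyanophenyl member as the lower.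

From electronic energy to free energy the methoxycarbonyl member's barrier moves by -1.7 kcal/mol and the 4-cyanophenyl member's by -1.6 kcal/mol; the gap, the 4-cyanophenyl member's barrier less the methoxycarbonyl member's, goes from -1.5 kcal/mol to -1.4 kcal/mol: a move of 0.1 kcal/mol.

Over 263 counted pairs, made of 242 reactions of this class, the median size of a barrier's move is 1.6 kcal/mol, that of a gap's move 0.2 kcal/mol; 0.7 kcal/mol or less holds for eight of ten gaps; the order that is called in electronic energy, in 160 pairs, stands in free energy in 150, is turned round in none and is too close to call in 10; the count holds this pair too.

For a further pair of this class, the gap in free energy is usually found within 0.7 kcal/mol of the gap in electronic energy; against a gap's 0.2 kcal/mol, a barrier's own median move is 1.6 kcal/mol: twice as much or more; none of these numbers says how accurate the harmonic treatment is.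

This pair's gap moves by 0.1 kcal/mol, within the 0.7 kcal/mol that eight of ten keep; the order of the two holds, with the 4-cyanophenyl member the lower in electronic energy as in free energy.

How often such an estimate holds was counted on some computed cases of the class; for further cases it may hold less often.

The electronic barriers are better taken from ωB97M-V/def2-TZVP, which on the same geometries gives 35.8 kcal/mol for the methoxycarbonyl member and 34.1 kcal/mol for the 4-cyanophenyl member.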